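`CO[C:2]([O:8][CH2:4][C:5]([Si](C)(C)C)=[CH2:6])=[S:9]`

A methoxy group sits on C2, the thiocarbonyl carbon, which also carries S9 by a double bond and O8 by a single bond; O8 leads to the methylene carbon C4, and next to C4 stands C5, which bears a trimethylsilyl group and a double bond to the terminal methylene carbon C6. Drawn with its labels, the step runs `CO[C:2]([O:8][CH2:4][C:5]([Si](C)(C)C)=[CH2:6])=[S:9]>>CO[C:2](=[O:8])[S:9][CH2:6][C:5]([Si](C)(C)C)=[CH2:4]`. The step drawn here, read from left to right, is a concerted [3,3] rearrangement of an O-allylic thiono compound to the S-allylic thiolo compound. S9-C6 forms, joining the sulfur to the terminal methylene carbon, and O8-C4 breaks, parting the oxygen from the methylene carbon that carried it. C2-O8 rises to a double bond and S9-C2 drops to a single bond; along the carbon chain, C4-C5 rises to a double bond and C5-C6 drops to a single bond. In the product, C2 is a carbonyl carbon bearing the methoxy group and S9; S9 bears C6 as a methylene substituent, and C4 is the new terminal methylene carbon, doubly bonded to C5 with its trimethylsilyl group. Electronic energies in the gas phase, barriers from the reactant at its lowest located minimum; both levels on geometries from B3LYP-D3(BJ)/def2-SVP. From B3LYP-D3(BJ)/def2-SVP to ωB97M-V/def2-TZVP this step's barrier goes from 25.9 kcal/mol to 31.5 kcal/mol: by +5.6 kcal/mol. Its class, 201 steps computed alike, has a median of +5.1 kcal/mol for that change, with eight of ten from +4.1 kcal/mol to +5.8 kcal/mol: this step lies inside that span. Take the barrier at B3LYP-D3(BJ)/def2-SVP of a next step computed alike and add the median of its class; the barrier at ωB97M-V/def2-TZVP should lie within 1.0 kcal/mol of that: the sum lay that near in eight of ten or more of the steps counted. Left as it stands, this step's 25.9 kcal/mol at B3LYP-D3(BJ)/def2-SVP lies 5.6 kcal/mol from its barrier at ωB97M-V/def2-TZVP; the class's median added gives a sum of 31.0 kcal/mol, 0.5 kcal/mol away: within the allowance. This step belongs to the 201 steps counted.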